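The groups on and beside the reacting atoms can be read directly from the drawing of the step: `O=C(C[C@@:9]1([Cl:8])[N:5]=[N:7]1)C(F)(F)F>>O=C(C[C:9][Cl:8])C(F)(F)F.[N:5]#[N:7]`. The step drawn here, read from left to right, is a loss of dinitrogen from a diazirine to a carbene. The reactant `O=C(C[C:9]1([Cl:8])[N:5]=[N:7]1)C(F)(F)F` carries a three-membered ring built from one carbon, C9, and two nitrogens, N5 and N7. C9 holds four bonds: one to each ring nitrogen, one to the chlorine Cl8, and one to a methylene carbon outside the ring. That methylene carbon leads on to a ketone carbonyl, and the carbonyl carbon in turn bears a trifluoromethyl group. Neither ring nitrogen bears a substituent: N5 is bonded only to C9 and N7, N7 only to C9 and N5, and N5-N7 is drawn as a double bond. C9 bears no hydrogen, and no formal charge is drawn on any atom of the reactant.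

Two bonds break in the step, C9-N5 and C9-N7, and the ring opens with them. N5-N7 is then the triple bond of the free molecule `N#N`, which holds no bond to carbon. In the other product, `O=C(C[C:9][Cl:8])C(F)(F)F`, C9 is left with two bonds, one to Cl8 and one to the methylene carbon. C9-Cl8 is drawn as a single bond on both sides of the arrow. The methylene carbon, the carbonyl and the trifluoromethyl group take part in no drawn change of bonding. The drawing names the bonds that differ between the two ends; it gives no order of events among them and no energy.

Geometries from B3LYP-D3(BJ)/def2-SVP; on them electronic energies in the gas phase, barriers from the reactant at its lowest located minimum. Between M06-2X/def2-TZVP and ωB97M-V/def2-TZVP this step's barrier moves by -2.1 kcal/mol: from 37.9 kcal/mol to 35.8 kcal/mol. The class's own record, 56 steps computed alike: a median move of -2.1 kcal/mol, eight of ten from -2.4 kcal/mol to -1.8 kcal/mol: this step lies inside that span. Add the class's median to a barrier at M06-2X/def2-TZVP: in eight of ten or more of these steps the sum lay within 0.3 kcal/mol of the barrier at ωB97M-V/def2-TZVP; on a next step of the class allow for as much. On this step itself 37.9 kcal/mol with the median added gives 35.8 kcal/mol, 0.0 kcal/mol from the 35.8 kcal/mol at ωB97M-V/def2-TZVP: within that allowance; without the median added the miss is 2.1 kcal/mol; this step is one of the 56 steps counted.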